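Groups sit directly on the reacting atoms in `CC(=O)[N-:2][N+:5](C)=[CH2:7].Fc1cccc([C:8]#[CH:3])c1>>CC(=O)[N:2]1[N:5](C)[CH2:7][C:8](c2cccc(F)c2)=[CH:3]1`. As drawn, from left to right, this step is a 1,3-dipolar cycloaddition of an azomethine imine to an alkyne. In `CC(=O)[N-:2][N+:5](C)=[CH2:7]`, the atoms N2, N5 and C7 form a chain. N2 carries the acetyl group and a formal negative charge. N5, bonded to N2, carries a methyl group and a formal positive charge, and a double bond joins it to C7. C7 is a methylene end, with two hydrogens as its only substituents. The partner, `Fc1cccc([C:8]#[CH:3])c1`, is a terminal alkyne with a triple bond between C8 and C3. C8 carries a phenyl ring with a fluorine meta to the alkyne, and C3 carries one hydrogen. Two bonds form. C7-C8 joins the methylene end to the alkyne carbon that bears the aryl group, and N2-C3 joins the acetyl-bearing nitrogen to the alkyne carbon that bears the hydrogen. C7-N5 drops to a single bond, and the triple bond C8-C3 becomes a double bond. New in the product, `CC(=O)[N:2]1[CH:3]=[C:8](c2cccc(F)c2)[CH2:7][N:5]1C`, is a five-membered ring of N2, N5, C7, C8 and C3, with one carbon-carbon double bond. Both ring nitrogens are formally neutral, and C7 is now a ring methylene bonded to C8. The two barriers are taken from the separated molecules; one level serves throughout, B3LYP-D3(BJ)/def2-SVP in the gas phase, for geometries and harmonic frequencies too; in this class two molecules meet at the saddle point. Vibrations keep half a quantum each even at absolute zero: the zero-point energy; its change on the way to the saddle point goes into the barrier. +0.8 kcal/mol: that is the correction of this step, whose barrier is 7.6 kcal/mol in electronic energy and 8.4 kcal/mol with zero-point energy. Over 392 counted steps of the class: a median correction of +1.0 kcal/mol, +0.7 kcal/mol to +1.4 kcal/mol for four in five; this step's correction lies inside that range. Adding 1.0 kcal/mol to the electronic barrier of each of these steps gave the one with zero-point energy to within 0.4 kcal/mol in at least four cases in five: the margin to keep. The rule's answer for this step is 8.6 kcal/mol, the calculated barrier 8.4 kcal/mol; they part by 0.2 kcal/mol: inside the margin.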